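On seeing the two molecules, the forecaster thought of a four-centre exchange in which two single bonds would be traded for two others. The structures themselves show what has to happen. In `C[OH:9].C[CH2:2][N:6]=O>>C[CH3:2].C[O:9][N:6]=O` the hydroxyl hydrogen H9 leaves O9 and ends on the methylene carbon C2, and O9 ends on the nitroso nitrogen N6. Two bonds form, C2-H9 and N6-O9, and two break, O9-H9 and C2-N6. The products are `C[CH3:2]` and `C[O:9][N:6]=O`. For naming, partner A is `C[OH:9]`, which bears H9 and O9, and partner B is `C[CH2:2][N:6]=O`, which bears C2 and N6.

The forecaster reasoned that the weak bond given up at nitrogen would be paid for by an equally weak bond formed there. It reasoned that the two bonds to hydrogen would be strong and of like strength. The exchange was therefore expected to be close to balanced in energy. The barrier, the forecaster argued, would be set by the cyclic arrangement of the four reacting atoms, where overlap should be poor. The forecaster pictured a hydrogen that would have to travel from oxygen to a saturated carbon lacking any group to take up charge. The forecaster judged that the alcohol would give up its hydrogen to carbon reluctantly when nothing polar assists. From the balanced energetics the forecaster inferred that the transition state should be central, with all four bonds partly made or partly broken. The new bond to hydrogen was expected to be stretched beyond its final length. The new bond between nitrogen and oxygen was expected to be long, since the forecaster thought that its formation would trail the hydrogen transfer.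

The geometry comes up for inspection at the saddle point, where the reacting atoms form a ring of four atoms, and the path runs in one stage. The optimised structure has C2-H9 measuring 1.36 Å at the transition state, against C2-H9 measuring 1.10 Å at the product end of the path. On this distance, the blind forecast of 1.45 Å for C2-H9 at the transition state came out 0.09 Å too long, which counts as a hit. The other new contact is found with N6-O9 measuring 2.03 Å, to be set beside N6-O9 measuring 1.38 Å at the product end of the path. The blind forecast of 1.90 Å for N6-O9 at the transition state came out 0.13 Å too short, which counts as a hit. The two bonds being given up appear as O9-H9 measuring 1.28 Å and C2-N6 measuring 2.27 Å.

How far each bond has come is a matter of bond order, and here bond orders are Wiberg bond orders in the IAO basis and charges are IAO charges, at B3LYP-D3(BJ)/def2-SVP. For the forming pair, the bond order of C2-H9 at the transition state, 0.43, and that of N6-O9, 0.43, are about the same. For the breaking pair, the bond order of O9-H9 at the transition state, 0.36, and that of C2-N6, 0.33, are about the same. In terms of progress, on average the four forming and breaking bonds stand at 52% of their change in bond order at the transition state. As to where the saddle point lies along the path, the blind forecast that the transition state would be central holds: this is a central transition state.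

The energy remains. By convention, barriers are counted from the complex of the two partners; unless something else is named they are given in electronic energy, in the gas phase, at M06-2X/def2-TZVP//B3LYP-D3(BJ)/def2-SVP. The exchange has a 4.3 kcal/mol reaction energy in electronic energy between the minima at the two ends of the path at M06-2X/def2-TZVP//B3LYP-D3(BJ)/def2-SVP in the gas phase. The climb to the four-atom ring comes out as a 66.4 kcal/mol barrier in electronic energy above the complex of the two partners at M06-2X/def2-TZVP//B3LYP-D3(BJ)/def2-SVP in the gas phase. Regarding that height, the blind forecast of 54.0 kcal/mol for the barrier in electronic energy above the complex of the two partners at M06-2X/def2-TZVP//B3LYP-D3(BJ)/def2-SVP in the gas phase came out 12.4 kcal/mol too low.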